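`N#CC/[CH:4]=[CH:2]/[CH2:7][B:3](Cl)Cl`

What does the group on C4 do to the barrier of the two reactions below and to their transition states?

Both members carry a dichloroboryl group on C7 and the varied group on C4: in the cyanomethyl member a saturated carbon stands between C4 and the cyano group, and in the isopropoxy member an oxygen is bound directly to C4. The cyanomethyl member reacts as `N#CC/[CH:4]=[CH:2]/[CH2:7][B:3](Cl)Cl>>N#CC[C@H:4]([CH:2]=[CH2:7])[B:3](Cl)Cl`, and the isopropoxy member as `CC(C)O/[CH:4]=[CH:2]/[CH2:7][B:3](Cl)Cl>>CC(C)O[C@@H:4]([CH:2]=[CH2:7])[B:3](Cl)Cl`. In each, B3-C4 forms and B3-C7 breaks, C7-C2 rises to a double bond and C2-C4 drops to a single bond. So the varied group sits on an atom that gains a bond to boron.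

The forecaster reasoned that the saturated carbon would insulate the nitrile from the alkene and leave its two ends roughly even. For the isopropoxy member it reasoned that oxygen donation would build density on C2 and leave C4 as the electron-poor end. The forecaster expected the conjugation of the oxygen with the alkene to be lost on the way to the transition state. The forecaster mistakenly expected the ether oxygen to coordinate boron in the reactant, though the E double bond holds the two too far apart, and it reasoned that breaking this supposed contact would push the barrier up. The forecaster concluded that the cyanomethyl member would have the lower barrier and that the gap would be clear.

What follows is electronic energy at ωB97M-V/def2-TZVP on geometries from B3LYP-D3(BJ)/def2-SVP in the gas phase, with each barrier counted from the reactant at its lowest located minimum, wherever nothing else is named. The blind forecast that the cyanomethyl member would have the lower barrier holds: the barrier in electronic energy above the reactant at its lowest located minimum at ωB97M-V/def2-TZVP//B3LYP-D3(BJ)/def2-SVP in the gas phase for the cyanomethyl member, 22.5 kcal/mol, is lower than that for the isopropoxy member, 26.8 kcal/mol. On the size of the gap, the blind forecast of 7.0 kcal/mol for the gap by which the cyanomethyl member would lie below the other, both barriers taken in electronic energy above the reactant at its lowest located minimum at ωB97M-V/def2-TZVP//B3LYP-D3(BJ)/def2-SVP in the gas phase, came out 2.7 kcal/mol too large. In the calculation, the barrier in electronic energy above the reactant at its lowest located minimum at ωB97M-V/def2-TZVP//B3LYP-D3(BJ)/def2-SVP in the gas phase of the isopropoxy member lies 4.3 kcal/mol above that of the cyanomethyl member.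

Now the two transition states. By bond order is meant the Wiberg bond order in the IAO basis, by charge the IAO charge, at B3LYP-D3(BJ)/def2-SVP. The varied group stands on C4. The bond to ask about now is B3-C4. In the optimised structures, B3-C4 at the transition state of the cyanomethyl member, 1.79 Å, is longer than that bond at the transition state of the isopropoxy member, 1.72 Å. Turning to the breaking bond, B3-C7 at the transition state of the isopropoxy member, 1.95 Å, is longer than that bond at the transition state of the cyanomethyl member, 1.80 Å.

Reading each structure alone, B3-C4 at the transition state of the cyanomethyl member, 1.79 Å, and B3-C7, 1.80 Å, are about the same, and B3-C4 is further along than B3-C7 at the transition state of the cyanomethyl member. The transition state of the cyanomethyl member is central. For the other member, B3-C4 at the transition state of the isopropoxy member, 1.72 Å, is shorter than B3-C7, 1.95 Å, and at the transition state of the isopropoxy member, B3-C4 is further along than B3-C7. The transition state of the isopropoxy member is late.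

The charges come next, at the two ends of the forming bond. On the carbon end, the charge on C4 at the transition state of the cyanomethyl member, -0.17 e, is more negative than that at the transition state of the isopropoxy member, 0.00 e. At boron, the charge on B3 at the transition state of the cyanomethyl member, 0.13 e, and that at the transition state of the isopropoxy member, 0.11 e, are about the same.

Where does each step end in the calculation? The reaction energy in electronic energy between the reactant and the product, each at its lowest located minimum at ωB97M-V/def2-TZVP//B3LYP-D3(BJ)/def2-SVP in the gas phase for the cyanomethyl member, 2.2 kcal/mol, is lower than that for the isopropoxy member, 8.9 kcal/mol.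

And the B3-C4 distance at the transition state, how does it go with the barrier?

In this pair the lower barrier in electronic energy above the reactant at its lowest located minimum at ωB97M-V/def2-TZVP//B3LYP-D3(BJ)/def2-SVP in the gas phase goes with the longer B3-C4 distance at the transition state.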